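Question: when `C[Si](C)(C)[N:4]=[N+:7]=[N-:9]` adds across the double bond of `COC[CH:6]=[CH2:1]`, which way round do the two molecules join, and how high is the barrier each way?

Start from the groups next to the reacting atoms. In the azide, N4 carries the trimethylsilyl group, N7 is the central nitrogen with the formal positive charge, and N9 is the terminal nitrogen with the formal negative charge. In the alkene, C6 carries the methoxymethyl group and C1 is the unsubstituted methylene end. The ether oxygen is separated from C6 by one saturated carbon.

The fork lies in which nitrogen meets which carbon. On the substituted carbon at substituted nitrogen path, the bonds N4-C6 and N9-C1 form, and the product is `COC[C@H:6]1[N:4]([Si](C)(C)C)[N:7]=[N:9][CH2:1]1`, with the silyl group and the methoxymethyl group on neighbouring ring atoms. On the substituted carbon at terminal nitrogen path, the bonds N4-C1 and N9-C6 form, and the product is `COC[C@H:6]1[N:9]=[N:7][N:4]([Si](C)(C)C)[CH2:1]1`, with the two groups kept apart by the methylene carbon. Either way, C6 and C1 end up joined by a single bond, as do N4 and N7, and the product ring as drawn has five members.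

From the structures alone, the forecaster mistook the terminal nitrogen for the nucleophilic end of the dipole, which in an azide is the substituted nitrogen, and so reasoned that the terminal nitrogen should seek the unsubstituted carbon of the alkene. It reasoned that this pairing would bring the two substituents next to each other at some cost in the transition state. The forecaster judged that the long bond from silicon to nitrogen and the small, flexible group on the alkene would keep that cost below the supposed electronic gain. The forecaster expected that the substituted carbon at substituted nitrogen path would have the lower barrier, though only narrowly.

Before any energy, the conventions: the level is ωB97M-V/def2-TZVP//B3LYP-D3(BJ)/def2-SVP in the gas phase and the energies are given in electronic energy, unless something else is named; a barrier is counted from the separated molecules. On the barriers, the blind forecast that the substituted carbon at substituted nitrogen path would have the lower barrier does not hold: the barrier in electronic energy above the separated molecules at ωB97M-V/def2-TZVP//B3LYP-D3(BJ)/def2-SVP in the gas phase on the substituted carbon at terminal nitrogen path, 22.3 kcal/mol, and that on the substituted carbon at substituted nitrogen path, 22.1 kcal/mol, are about the same.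

Now follow each path to its saddle point, where the reacting atoms form a ring of five atoms. The optimised structure has N4-C6 at 2.11 Å and N9-C1 at 2.08 Å at the transition state of the substituted carbon at substituted nitrogen path. To judge how far these bonds have come, note that bond orders are Wiberg bond orders in the IAO basis, at B3LYP-D3(BJ)/def2-SVP. By that count, N4-C6 has made 37% of its change in bond order at the transition state of the substituted carbon at substituted nitrogen path, and N9-C1 has made 41% of its change in bond order. Turning to the other orientation, N4-C1 at the transition state of the substituted carbon at terminal nitrogen path, 2.10 Å, and N9-C6, 2.12 Å, are about the same. There, N4-C1 has made 38% of its change in bond order at the transition state of the substituted carbon at terminal nitrogen path, and N9-C6 has made 38% of its change in bond order. As to the place of the saddle points along the way, the transition state is early in both paths.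

What lies beyond the saddle points? For the two products, the reaction energy in electronic energy between the separate, relaxed molecules of the two sides at ωB97M-V/def2-TZVP//B3LYP-D3(BJ)/def2-SVP in the gas phase on the substituted carbon at terminal nitrogen path, -25.3 kcal/mol, is higher than that on the substituted carbon at substituted nitrogen path, -27.4 kcal/mol.

The geometries come from a second level, and it has its own barriers: the barrier in electronic energy above the separated molecules at B3LYP-D3(BJ)/def2-SVP in the gas phase on the substituted carbon at terminal nitrogen path, 16.6 kcal/mol, and that on the substituted carbon at substituted nitrogen path, 16.5 kcal/mol, are about the same.

That leaves the answer to the question. In the calculation, the barrier in electronic energy above the separated molecules at ωB97M-V/def2-TZVP//B3LYP-D3(BJ)/def2-SVP in the gas phase of the substituted carbon at substituted nitrogen path and that of the substituted carbon at terminal nitrogen path lie 0.2 kcal/mol apart, which counts as about the same. For the choice of orientation, the substituted carbon at substituted nitrogen path and the substituted carbon at terminal nitrogen path lie too close to name a winner.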